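Look with me at `[H]/N=[C:3]1/C[C:9]1(C)/[CH:1]=[N:4]/[H]` and at the hydrogen molecule `[H][H]` beside it. The first molecule holds a three-membered ring. C3, a ring atom, carries an imine group with its nitrogen outside the ring. C9, its neighbour in the ring, carries a methyl group and a second imine group, whose carbon is C1 and whose nitrogen is N4.

What has to happen to reach `[H]/N=[CH:3]/C/[C:9](C)=[CH:1]\[NH2:4]`? Ha ends up on C3 and Hb on N4, so C3-Ha and N4-Hb form while Hb-Ha breaks. C9-C3 breaks too, and that opens the ring. In the same step, C1-N4 drops to a single bond and C9-C1 rises to a double bond. At the saddle point, the reacting atoms form a ring of six atoms.

The saddle point and the minima on both sides were optimised at B3LYP-D3(BJ)/def2-SVP, and every other level you meet here is a single point on those structures. How high is this saddle point, and how far does the number differ from level to level? The level is B3LYP-D3(BJ)/def2-SVP in the gas phase and the energies are given in electronic energy, unless something else is named; a barrier is counted from the separated molecules.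

With that settled, the calculation finds a barrier of 29.8 kcal/mol in electronic energy above the separated molecules at B3LYP-D3(BJ)/def2-SVP in the gas phase. What do you get when you strip off the dispersion term? Then you have a barrier of 33.0 kcal/mol in electronic energy above the separated molecules at B3LYP/def2-SVP//B3LYP-D3(BJ)/def2-SVP in the gas phase. And the term itself? At B3LYP-D3(BJ)/def2-SVP, in electronic energy, the D3(BJ) dispersion term lowers the barrier, counted from the separated molecules, by 3.3 kcal/mol.

The last single point changes both the functional and the basis set. Here you read a barrier of 38.9 kcal/mol in electronic energy above the separated molecules at M06-2X/def2-TZVP//B3LYP-D3(BJ)/def2-SVP in the gas phase. How far does that lie from the geometry's own level? Going from B3LYP-D3(BJ)/def2-SVP to M06-2X/def2-TZVP//B3LYP-D3(BJ)/def2-SVP, in electronic energy in the gas phase, raises the barrier, counted from the separated molecules, by 9.1 kcal/mol.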